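A: Take `Fc1cc(F)cc(/[CH:5]=[O+:6]/[BH3-:7])c1>>Fc1cc(F)cc([CH2:5][O:6][BH2:7])c1`. H7-C5 forms and B7-H7 breaks. In the same step C5-O6 drops to a single bond.

B: What do the formal charges do across the arrow?

A: On the left O6 carries a positive formal charge and B7 a negative one; on the right both are neutral. C5 bears the aromatic ring with its two fluorine atoms on both sides, and H7 travels from B7 to C5.

B: The step drawn here, read from left to right, is a hydride shift from boron to carbon in the Lewis adduct of a borane and a carbonyl compound.

A: So what is open? How high is the saddle point, how far does the figure move with the kind of energy, and from where is it counted?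

B: Fix the convention before any figure comes in. Barriers are counted from the reactant at its lowest located minimum; unless something else is named they are given in electronic energy, in the gas phase, at ωB97M-V/def2-TZVP//B3LYP-D3(BJ)/def2-SVP.

A: Then the bare electronic figure: the hydride shift meets a barrier in electronic energy above the reactant at its lowest located minimum at ωB97M-V/def2-TZVP//B3LYP-D3(BJ)/def2-SVP in the gas phase that comes to 13.4 kcal/mol.

B: And with the zero-point vibrations counted?

A: That kind of energy brings a barrier in electronic energy with zero-point energy above the reactant at its lowest located minimum at ωB97M-V/def2-TZVP//B3LYP-D3(BJ)/def2-SVP in the gas phase that comes to 12.5 kcal/mol.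

B: Enthalpy next?

A: The saddle point stands at a barrier in enthalpy above the reactant at its lowest located minimum at ωB97M-V/def2-TZVP//B3LYP-D3(BJ)/def2-SVP in the gas phase that comes to 12.2 kcal/mol. Going from electronic energy to enthalpy at B3LYP-D3(BJ)/def2-SVP in the gas phase lowers the barrier, counted from the reactant at its lowest located minimum, by 1.2 kcal/mol.

B: And free energy?

A: The harmonic treatment gives a barrier in free energy (harmonic, 1 atm) above the reactant at its lowest located minimum at ωB97M-V/def2-TZVP//B3LYP-D3(BJ)/def2-SVP in the gas phase that comes to 12.8 kcal/mol.

B: What about the soft vibrations?

A: The treatment after Grimme gives each vibration an entropy between that of a harmonic oscillator and that of a free rotor, closer to the rotor the softer the vibration, while zero-point energy and enthalpy stay harmonic. With it the calculation has a barrier in free energy (low modes after Grimme, 1 atm) above the reactant at its lowest located minimum at ωB97M-V/def2-TZVP//B3LYP-D3(BJ)/def2-SVP in the gas phase that comes to 12.8 kcal/mol.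

B: Now the standard state. What happens on the molar scale?

A: The harmonic route shows a barrier in free energy (harmonic, 1 M) above the reactant at its lowest located minimum at ωB97M-V/def2-TZVP//B3LYP-D3(BJ)/def2-SVP in the gas phase that comes to 12.8 kcal/mol. The route with low modes after Grimme shows a barrier in free energy (low modes after Grimme, 1 M) above the reactant at its lowest located minimum at ωB97M-V/def2-TZVP//B3LYP-D3(BJ)/def2-SVP in the gas phase that comes to 12.8 kcal/mol.

B: Every one of those starts from the reactant at its lowest located minimum. What other starting point is there?

A: As drawn, the reactant is one species, the adduct, so the count starts within that molecule. The minimum at the reactant end of the path is a starting point of its own. Counted from there, the step has a barrier in electronic energy above the minimum at the reactant end of the path at ωB97M-V/def2-TZVP//B3LYP-D3(BJ)/def2-SVP in the gas phase that comes to 13.4 kcal/mol.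

B: Where does the step lead?

A: The path ends with a reaction energy of -36.7 kcal/mol in electronic energy between the minima at the two ends of the path at ωB97M-V/def2-TZVP//B3LYP-D3(BJ)/def2-SVP in the gas phase.

B: The same path shows a reaction energy of -33.7 kcal/mol in electronic energy between the minima at the two ends of the path at B3LYP-D3(BJ)/def2-SVP in the gas phase.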